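The bonds to be made in `[CH:6]#[N+:3][CH2-:8].CC(=O)OC[C:9]#[C:1]C>>CC(=O)OC[C:9]1=[C:1](C)[CH:6]=[N:3][CH2:8]1` are C6-C1 and C8-C9, and the list of bonds to be broken as drawn is empty. As drawn, from left to right, this step is a 1,3-dipolar cycloaddition of a nitrile ylide to an alkyne. In the ylide `[CH:6]#[N+:3][CH2-:8]`, N3 carries the formal positive charge and stands between two carbons: C6, which bears one hydrogen and is triply bonded to N3, and C8, a methylene carbon with the formal negative charge. The alkyne `C[C:1]#[C:9]COC(C)=O` is internal, with a hydrogen on neither triple-bonded carbon: C1 bears a methyl group, and C9 bears a methylene group linked through oxygen to an acetate ester. C6 attaches to the methyl-bearing C1, while C8 attaches to C9, the carbon with the ester-bearing methylene group. C1-C9 drops from a triple to a double bond. The product `CC(=O)OC[C:9]1=[C:1](C)[CH:6]=[N:3][CH2:8]1` is neutral and has a new five-membered ring of C1, C9, C8, N3 and C6, in which the ylide's carbon-nitrogen triple bond appears as a double bond. Both barriers are electronic energies in the gas phase, counted from the separated molecules, on geometries from B3LYP-D3(BJ)/def2-SVP. Between B3LYP-D3(BJ)/def2-SVP and ωB97M-V/def2-TZVP this step's barrier moves by +2.3 kcal/mol: from 7.1 kcal/mol to 9.4 kcal/mol. Of its class 143 steps are computed alike: for them that move has a median of +2.8 kcal/mol, and eight of ten lie between +2.2 kcal/mol and +3.5 kcal/mol: this step lies inside that span. What carries over to a next step computed alike is the barrier at B3LYP-D3(BJ)/def2-SVP plus the class's median, with an allowance of 0.7 kcal/mol, as an estimate of the barrier at ωB97M-V/def2-TZVP: eight of ten or more of the counted steps lay inside. This step's own barriers, 7.1 kcal/mol at B3LYP-D3(BJ)/def2-SVP and 9.4 kcal/mol at ωB97M-V/def2-TZVP, differ by 2.3 kcal/mol; once the median is added the distance is 0.5 kcal/mol (the sum: 9.9 kcal/mol): within the allowance. This step is itself among the 143 steps counted.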